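Student: Which bonds change in this step, and how far does its barrier depend on the kind of calculation?

Tutor: Start with the drawing, `C[CH3:3].[H]/N=[C:9](\C)[N+:2](=O)[O-]>>[H]/N=[C:9](\C)[CH2:3]C.O=[NH+:2][O-]`, where a methyl group sits on C3 and another sits on C9. The class of this step gathers steps that start from two molecules, drawn from a public data set and recomputed alike, in each of which, as here, a carbon-carbon bond forms, a hydrogen-nitrogen bond forms, a carbon-hydrogen bond breaks and a carbon-nitrogen bond breaks. For the class it counts which bonds change and which of them share an atom, nothing else in the molecules; no member has more than 10 non-hydrogen atoms.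

One molecule is ethane, `C[CH3:3]`, and C3 is one of its two carbons, bearing H3 among its three hydrogens. The other molecule is `[H]/N=[C:9](\C)[N+:2](=O)[O-]`. Its carbon C9 bears no hydrogen: its three neighbours are the methyl carbon, a nitrogen joined by a double bond and carrying one hydrogen, and N2, the nitrogen of the nitro group. N2 carries a formal positive charge, with one oxygen doubly bonded and the other bearing a formal negative charge. H3 and N2 start in separate molecules, and so do C3 and C9. At C3, C3-H3 breaks and C9-C3 forms. At N2, N2-C9 breaks and N2-H3 forms. At the saddle point, C3, H3, N2 and C9 make up a ring of four atoms. New in `[H]/N=[C:9](\C)[CH2:3]C` is the ethyl group on C9, standing where the nitro group stood. New in `O=[NH+:2][O-]` is the former H3 on N2, beside the two oxygens.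

Counted from the separated molecules: electronic energies, gas phase, geometries from B3LYP-D3(BJ)/def2-SVP throughout. 71.4 kcal/mol at M06-2X/def2-TZVP, 71.5 kcal/mol at ωB97M-V/def2-TZVP: this step's barrier moves by +0.1 kcal/mol between the two. Among the 130 steps of its class computed alike the median move is 0.0 kcal/mol; between -0.9 kcal/mol and +0.5 kcal/mol lie eight of ten: this step lies inside that span. A small median move, 0.0 kcal/mol: the allowance is what to mind; for a next step computed alike expect the barrier at ωB97M-V/def2-TZVP within 0.9 kcal/mol of its barrier at M06-2X/def2-TZVP plus the class's median: eight of ten or more of the counted steps lay inside. If nothing is added, this step's barrier at M06-2X/def2-TZVP is 0.1 kcal/mol off the one at ωB97M-V/def2-TZVP; the class's median added gives a sum of 71.4 kcal/mol, 0.1 kcal/mol away: within the allowance. This step is itself among the 130 steps counted.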